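Notes to self on what "the barrier" of this cycloaddition means. Start from the drawing. The diene `C/[CH:5]=[CH:9]/[CH:4]=[CH:6]/Cl` has a methyl group on C5 and a chlorine on C6, with C9 and C4 as the inner carbons. The aldehyde `[O:1]=[CH:8]C(F)(F)F` has a trifluoromethyl group on C8, which is double-bonded to O1. In the product `C[C@@H:5]1[CH:9]=[CH:4][C@H:6](Cl)[C@@H:8](C(F)(F)F)[O:1]1` there is a six-membered ring holding one oxygen. C6-C8 forms and C5-O1 forms. C4-C9 rises to a double bond. C6-C4 drops to a single bond, C9-C5 drops to a single bond, and C8-O1 drops to a single bond. The reacting atoms make a ring of six atoms at the transition state, and the path treated here is the exo one.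

What one would expect without a computer comes from a blind forecast. The forecaster reasoned that the trifluoromethyl group pulls density out of the carbonyl group and should make the aldehyde a good partner for a diene with a donating methyl group. It expected a cost for bringing the diene into its cisoid shape, and it expected the chlorine to deactivate the diene somewhat. The forecaster concluded that the barrier should lie above that of a parent all-carbon cycloaddition. For the reaction energy the forecaster reasoned that turning two pi bonds into two sigma bonds should release energy, but that a ring closed through oxygen would release less than the all-carbon case. The forecaster thought that the trifluoromethyl group next to the ring oxygen would add hardly any stabilisation.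

Now energies are needed, and the convention comes with them: energies are given in electronic energy at ωB97M-V/def2-TZVP//B3LYP-D3(BJ)/def2-SVP in the gas phase, unless something else is named, and a barrier is counted from the separated molecules. For the climb to the saddle point the calculation gives a barrier in electronic energy above the separated molecules at ωB97M-V/def2-TZVP//B3LYP-D3(BJ)/def2-SVP in the gas phase that comes to 17.5 kcal/mol. The blind forecast of 25.0 kcal/mol for the barrier in electronic energy above the separated molecules at ωB97M-V/def2-TZVP//B3LYP-D3(BJ)/def2-SVP in the gas phase lies 7.5 kcal/mol over the calculated value. The other side of the step shows a reaction energy of -34.4 kcal/mol in electronic energy between the separate, relaxed molecules of the two sides at ωB97M-V/def2-TZVP//B3LYP-D3(BJ)/def2-SVP in the gas phase. On that quantity, the blind forecast of -21.0 kcal/mol for the reaction energy in electronic energy between the separate, relaxed molecules of the two sides at ωB97M-V/def2-TZVP//B3LYP-D3(BJ)/def2-SVP in the gas phase lies 13.4 kcal/mol over the calculated value.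

Same saddle point, other numbers. Changing only the level: with the saddle point and the minima on both sides kept as optimised at B3LYP-D3(BJ)/def2-SVP, the barrier in electronic energy above the separated molecules in the gas phase comes to 10.9 kcal/mol at B3LYP-D3(BJ)/def2-SVP, 13.5 kcal/mol at M06-2X/6-31G(d), 14.0 kcal/mol at PBE0-D3(BJ)/def2-TZVP, 15.5 kcal/mol at ωB97X-D/def2-SVP and 17.5 kcal/mol at ωB97M-V/def2-TZVP. Each can be set against the geometry's own level. Set against B3LYP-D3(BJ)/def2-SVP, M06-2X/6-31G(d)//B3LYP-D3(BJ)/def2-SVP raises the barrier, counted from the separated molecules, by 2.6 kcal/mol, both in electronic energy in the gas phase. Set against B3LYP-D3(BJ)/def2-SVP, PBE0-D3(BJ)/def2-TZVP//B3LYP-D3(BJ)/def2-SVP raises the barrier, counted from the separated molecules, by 3.2 kcal/mol, both in electronic energy in the gas phase. Set against B3LYP-D3(BJ)/def2-SVP, ωB97X-D/def2-SVP//B3LYP-D3(BJ)/def2-SVP raises the barrier, counted from the separated molecules, by 4.7 kcal/mol, both in electronic energy in the gas phase.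

The medium is the remaining item. For toluene, going from the gas phase to a conductor-like polarizable continuum model of toluene at B3LYP-D3(BJ)/def2-SVP, in electronic energy, moves the barrier, counted from the separated molecules, by 0.3 kcal/mol, which counts as about the same; with the other model, going from the gas phase to the SMD (solvation model based on density) continuum model of toluene at B3LYP-D3(BJ)/def2-SVP, in electronic energy, moves the barrier, counted from the separated molecules, by 0.5 kcal/mol, which counts as about the same. For acetonitrile, going from the gas phase to a conductor-like polarizable continuum model of acetonitrile at B3LYP-D3(BJ)/def2-SVP, in electronic energy, moves the barrier, counted from the separated molecules, by 0.6 kcal/mol, which counts as about the same. Going from the gas phase to the SMD (solvation model based on density) continuum model of acetonitrile at B3LYP-D3(BJ)/def2-SVP, in electronic energy, moves the barrier, counted from the separated molecules, by 0.5 kcal/mol, which counts as about the same.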